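As a synthetic chemist I start with the ring on the left of this drawing: `CCC[C:2]1=[C:4](OC)[CH2:1][O:7][C:6](=O)[CH2:9]1>>CCC[C:2]([C:4](OC)=[CH2:1])=[CH2:9].O=[C:6]=[O:7]`. It is a six-membered ring with one oxygen in it, O7. A propyl group sits on C2 and a methoxy group on C4, and these two carbons share the ring's double bond. C1 is a plain methylene between C4 and O7. C9 is a plain methylene between C2 and the carbonyl carbon C6. On the right stand carbon dioxide and a diene, with the propyl group still on C2 and the methoxy group still on C4.

Two bonds have to break: C9-C6 and C1-O7. C9-C2 rises to a double bond, and so does C4-C1, while C2-C4 drops to a single bond. O7-C6 rises to a double bond, and the carbon dioxide carries both atoms away.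

As drawn, from left to right, this step is a retro-hetero-Diels-Alder loss of carbon dioxide from a 3,6-dihydro-2-pyranone to a diene.

What I want from a calculation is a price for this step. How high is the barrier, what is the balance between the two sides, and how far do those figures differ from one level of theory to another?

The saddle point and the minima on both sides were optimised at B3LYP-D3(BJ)/def2-SVP, and every other level here is a single point on those structures. Energies are given in electronic energy at B3LYP-D3(BJ)/def2-SVP in the gas phase, unless something else is named, and a barrier is counted from the reactant at its lowest located minimum. For this step the calculation has a barrier in electronic energy above the reactant at its lowest located minimum at B3LYP-D3(BJ)/def2-SVP in the gas phase that comes to 36.3 kcal/mol. The balance of the two sides stands at a reaction energy in electronic energy between the separate, relaxed molecules of the two sides at B3LYP-D3(BJ)/def2-SVP in the gas phase that comes to -1.2 kcal/mol.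

Next, the same structures with the dispersion term left off. Here the step has a barrier in electronic energy above the reactant at its lowest located minimum at B3LYP/def2-SVP//B3LYP-D3(BJ)/def2-SVP in the gas phase that comes to 37.2 kcal/mol. The balance of the two sides comes out as a reaction energy in electronic energy between the separate, relaxed molecules of the two sides at B3LYP/def2-SVP//B3LYP-D3(BJ)/def2-SVP in the gas phase that comes to -5.4 kcal/mol. At B3LYP-D3(BJ)/def2-SVP, in electronic energy, the D3(BJ) dispersion term moves the barrier, counted from the reactant at its lowest located minimum, by 0.9 kcal/mol, which counts as about the same.

Then a change of both functional and basis set: M06-2X/6-31G(d), once more on the same structures. The step now shows a barrier in electronic energy above the reactant at its lowest located minimum at M06-2X/6-31G(d)//B3LYP-D3(BJ)/def2-SVP in the gas phase that comes to 45.5 kcal/mol. The balance of the two sides is a reaction energy in electronic energy between the separate, relaxed molecules of the two sides at M06-2X/6-31G(d)//B3LYP-D3(BJ)/def2-SVP in the gas phase that comes to 3.3 kcal/mol. How does that barrier sit beside the one from the geometry's own level? In electronic energy in the gas phase, the change from B3LYP-D3(BJ)/def2-SVP to M06-2X/6-31G(d)//B3LYP-D3(BJ)/def2-SVP raises the barrier, counted from the reactant at its lowest located minimum, by 9.2 kcal/mol. Outside that comparison, ωB97M-V/def2-TZVP, which benchmarks usually find more accurate, gives this step a barrier of 42.2 kcal/mol and a reaction energy of -2.3 kcal/mol on the same geometries. In electronic energy the step is therefore downhill, not uphill.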